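`C[N+:9]([B-:2](F)(F)[CH2:7][C:5](c1ccccc1F)=[CH2:8])=[CH2:3]`

A: Look at boron first. B2 carries two fluorines, the nitrogen N9 and the methylene C7, and it bears the formal negative charge. N9 bears the formal positive charge and a methyl group, and it is doubly bonded to the methylene end C3. C7 is joined to C5, which carries an ortho-fluorophenyl ring and a double bond to the methylene end C8. The step as drawn is `C[N+:9]([B-:2](F)(F)[CH2:7][C:5](c1ccccc1F)=[CH2:8])=[CH2:3]>>C[N:9]([B:2](F)F)[CH2:3][CH2:8][C:5](c1ccccc1F)=[CH2:7]`.

B: Which bonds change?

A: C8-C3 forms and C7-B2 breaks. C5-C7 rises to a double bond, while C8-C5 and N9-C3 each drop to a single bond. Both formal charges are gone in the product.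

B: And the ring?

A: B2, C7, C5, C8, C3 and N9 make up a ring of six, and the calculation has it as a chair at the saddle point. The step drawn here, read from left to right, is a transfer of the allyl group from boron to the imine carbon within the adduct of an allylborane with an imine, over a ring of six, giving an aminoborane.

B: How high is the barrier, then? And what becomes of that figure when the kind of energy changes, or when the level changes over the same geometries?

A: For a start, what follows is electronic energy at ωB97M-V/def2-TZVP on geometries from B3LYP-D3(BJ)/def2-SVP in the gas phase, with each barrier counted from the reactant at its lowest located minimum, wherever nothing else is named. The step has a 9.4 kcal/mol barrier above the reactant at its lowest located minimum, in electronic energy at ωB97M-V/def2-TZVP//B3LYP-D3(BJ)/def2-SVP in the gas phase.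

B: With zero-point energy?

A: The step then has a 9.6 kcal/mol barrier above the reactant at its lowest located minimum, in electronic energy with zero-point energy at ωB97M-V/def2-TZVP//B3LYP-D3(BJ)/def2-SVP in the gas phase.

B: Enthalpy?

A: Here the step has an 8.9 kcal/mol barrier above the reactant at its lowest located minimum, in enthalpy at ωB97M-V/def2-TZVP//B3LYP-D3(BJ)/def2-SVP in the gas phase.

B: And the free energy?

A: That quantity is the reversible work, at constant temperature and pressure, of carrying the molecules up to the saddle point. The calculation arrives at a 10.8 kcal/mol barrier above the reactant at its lowest located minimum, in free energy (harmonic, 1 atm) at ωB97M-V/def2-TZVP//B3LYP-D3(BJ)/def2-SVP in the gas phase. The barrier, counted from the reactant at its lowest located minimum, rises by 1.4 kcal/mol when free energy (harmonic, 1 atm) takes the place of electronic energy at B3LYP-D3(BJ)/def2-SVP in the gas phase.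

B: What about the treatment of low modes?

A: That treatment gives a 10.4 kcal/mol barrier above the reactant at its lowest located minimum, in free energy (low modes after Grimme, 1 atm) at ωB97M-V/def2-TZVP//B3LYP-D3(BJ)/def2-SVP in the gas phase.

B: Now the standard state.

A: The harmonic treatment comes to a 10.8 kcal/mol barrier above the reactant at its lowest located minimum, in free energy (harmonic, 1 M) at ωB97M-V/def2-TZVP//B3LYP-D3(BJ)/def2-SVP in the gas phase. With the low modes treated, the step has a 10.4 kcal/mol barrier above the reactant at its lowest located minimum, in free energy (low modes after Grimme, 1 M) at ωB97M-V/def2-TZVP//B3LYP-D3(BJ)/def2-SVP in the gas phase.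

B: Keep the geometries and change the level. What comes out?

A: One set of structures, the saddle point and the minima on both sides as optimised at B3LYP-D3(BJ)/def2-SVP, gives a barrier in electronic energy above the reactant at its lowest located minimum in the gas phase of 4.8 kcal/mol at B3LYP-D3(BJ)/def2-SVP, 4.0 kcal/mol at B3LYP-D3(BJ)/6-31G(d), 8.2 kcal/mol at M06-2X/def2-TZVP and 9.4 kcal/mol at ωB97M-V/def2-TZVP.

B: And measured against the level of the geometries themselves?

A: In electronic energy in the gas phase, the change from B3LYP-D3(BJ)/def2-SVP to B3LYP-D3(BJ)/6-31G(d)//B3LYP-D3(BJ)/def2-SVP moves the barrier, counted from the reactant at its lowest located minimum, by 0.8 kcal/mol: the two values count as about the same. Next, in electronic energy in the gas phase, the change from B3LYP-D3(BJ)/def2-SVP to M06-2X/def2-TZVP//B3LYP-D3(BJ)/def2-SVP raises the barrier, counted from the reactant at its lowest located minimum, by 3.4 kcal/mol.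

B: Where does the step lead?

A: It leads to the aminoborane `C=C(CCN(C)B(F)F)c1ccccc1F`. The step ends with a -24.7 kcal/mol reaction energy between the minima at the two ends of the path, in electronic energy at B3LYP-D3(BJ)/def2-SVP in the gas phase. The path closes with a -26.3 kcal/mol reaction energy between the minima at the two ends of the path, in electronic energy at ωB97M-V/def2-TZVP//B3LYP-D3(BJ)/def2-SVP in the gas phase.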